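Which bonds change in the step `C/[C:5](=[N:2]/[CH3:6])[NH:3]O>>O[NH:3][CH3:6].C[C:5]#[N:2]`, and what does its barrier come to in two kinds of calculation?

A carbon-nitrogen bond forms, two carbon-nitrogen bonds break and a carbon-nitrogen double bond becomes a triple bond: this step and the other members of its class, steps that start from one molecule, taken from a public data set and computed anew, share this pattern of bonds. Of a structure only the changing bonds, and which of them have an atom in common, decide on membership; 9 non-hydrogen atoms is the largest member's size.

The methyl carbon C6 sits on N2, and a second methyl group sits on C5. C5 is the central carbon of an amidine unit, double-bonded to N2 and single-bonded to N3. N3 bears one hydrogen and a hydroxy group. The reactant is one neutral molecule, an amidine with a hydroxy group on its single-bonded nitrogen. Of its six non-hydrogen atoms, four carry the changing bonds: C5, N2, N3 and C6.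

C6-N2 breaks and C6-N3 forms, so C6 exchanges one nitrogen partner for the other in the same step. N3-C5 breaks, and that cut separates the molecule into two fragments. C5-N2 rises to a triple bond. At the saddle point, C6, N2, C5 and N3 form a ring of four atoms.

The products are methylhydroxylamine, `[CH3:6][NH:3]O`, whose N3 now bears C6, the hydrogen and the hydroxy group, and acetonitrile, `C[C:5]#[N:2]`, in which N2 is the terminal atom of a cyano group whose carbon is C5.

On geometries from B3LYP-D3(BJ)/def2-SVP throughout: electronic energies in the gas phase, with barriers from the minimum at the reactant end of the path. Between B3LYP-D3(BJ)/def2-SVP and ωB97M-V/def2-TZVP this step's barrier moves by +3.2 kcal/mol: from 87.8 kcal/mol to 91.0 kcal/mol. Over 36 steps of the class, computed alike, that change has a median of -2.5 kcal/mol; its middle eight tenths run from -4.3 kcal/mol to +1.8 kcal/mol: this step lies over the upper end of that span. A median move of -2.5 kcal/mol is less than the scatter around it: the allowance counts for more than the median; for a next step of this class computed alike, add the class's median to its barrier at B3LYP-D3(BJ)/def2-SVP and allow 4.3 kcal/mol either way for the barrier at ωB97M-V/def2-TZVP: the sum lay that near in eight of ten or more of the steps counted. Taken as it is, this step's barrier at B3LYP-D3(BJ)/def2-SVP misses the one at ωB97M-V/def2-TZVP by 3.2 kcal/mol; with the median added it reads 85.3 kcal/mol and misses by 5.7 kcal/mol: outside the allowance; on this step the median added makes the miss larger, not smaller. This step is itself among the 36 steps counted.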